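The bonds to be made and broken are read from the reaction as drawn: `[H]/N=[C:6](/[OH:7])[C:9](C)=[C:1]=C>>[H]/N=[C:6]1\[C:1](=C)[C:9]1(C)[OH:7]`. What changes in this step is this: a carbon-carbon bond forms, a carbon-oxygen bond forms, a carbon-oxygen bond breaks and a carbon-carbon double bond becomes a single bond; the class of this step holds steps that start from one molecule, taken from a public data set and computed anew, that share one pattern of such changes with it. For the class it counts which bonds change and which of them share an atom, nothing else in the molecule; no member has more than 10 non-hydrogen atoms. C6-C1 and C9-O7 have to be made, C6-O7 has to be broken, and C9-C1 drops to a single bond. The reactant is an open-chain imidic acid carrying an allene unit. C6 bears the hydroxyl oxygen O7 and a doubly bonded imine nitrogen that carries one hydrogen, and a single bond joins it to C9. C9 bears a methyl group and is doubly bonded to C1, the central carbon of the allene, whose other double bond runs to a terminal methylene carbon. None of the carbons C6, C9 and C1 bears a hydrogen, and neither molecule carries a formal charge as drawn. At the saddle point, the reacting atoms C6, C1, C9 and O7 form a ring of four atoms. New in the product is a three-membered carbon ring: C6 now bears the imine nitrogen, C1 an exocyclic methylene group, and C9 the methyl group and the hydroxyl oxygen O7. The geometries come from B3LYP-D3(BJ)/def2-SVP; the barriers, electronic energies in the gas phase, count from the minimum at the reactant end of the path. The barrier of this step: 99.0 kcal/mol at B3LYP/def2-SVP; 98.9 kcal/mol at B3LYP-D3(BJ)/def2-SVP; the move, -0.1 kcal/mol. The 125 steps of its class computed alike show -0.6 kcal/mol in the median for that change, eight of ten between -1.5 kcal/mol and +0.1 kcal/mol: this step lies inside that span. The class moves by -0.6 kcal/mol in the median, by less than its allowance; on a single step the median may help or not; for a next step of this class computed alike, add the class's median to its barrier at B3LYP/def2-SVP and allow 0.9 kcal/mol either way for the barrier at B3LYP-D3(BJ)/def2-SVP: it held in eight of ten or more of these steps. Taken as it is, this step's barrier at B3LYP/def2-SVP misses the one at B3LYP-D3(BJ)/def2-SVP by 0.1 kcal/mol; once the median is added the distance is 0.5 kcal/mol (the sum: 98.4 kcal/mol): within the allowance; for this one step adding the median widens the miss. The 125 steps counted include this step.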